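`COC[N:4]([C:7](C)=[O:1])[Si:2](C)(C)C>>COC/[N:4]=[C:7](\C)[O:1][Si:2](C)(C)C`

`C[C:7](=[O:1])[N:4](C(F)F)[Si:2](C)(C)C>>C/[C:7]([O:1][Si:2](C)(C)C)=[N:4]\C(F)F`

The two reactions shown share their class: either one, taken from left to right as drawn, is a 1,3-shift of a silyl group from nitrogen to oxygen.

The four labelled atoms are common to the methoxymethyl member and the difluoromethyl member: Si2 carries three methyl groups and C7 carries one methyl group. On the left-hand side of each reaction stands one neutral molecule in which N4 is bonded to three atoms: Si2, C7 and the carbon of the varied group. C7 there bears O1 through a double bond. On the right-hand side stands one neutral molecule, an isomer of the left-hand one, in which Si2 is bonded to O1 and N4 is bonded to two atoms, C7 and the carbon of the varied group. In both reactions the new bond is Si2-O1, and Si2-N4 is lost. N4-C7 rises to a double bond, and C7-O1 drops to a single bond. The one group changed from one member to the other is the substituent on N4: a methoxymethyl group in the methoxymethyl member, a difluoromethyl group in the difluoromethyl member. It stands directly on N4 on both sides of each reaction, and N4 is one of the atoms whose bonds change.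

Only the kind of energy changes; level and medium stay B3LYP-D3(BJ)/def2-SVP and the gas phase; the same structures, optimised at B3LYP-D3(BJ)/def2-SVP, are used for both kinds of energy, and the harmonic frequencies come from that level; reaction energies are ranked with their signs, the more negative being the lower, and not ranked at 1.0 kcal/mol or less apart; for both members the reaction energy is taken between the reactant and the product, each at its lowest located minimum, right-hand side less left-hand side; in the free energies the temperature is 298.15 K and each molecule is an ideal gas at 1 atm.

In electronic energy the methoxymethyl member shows a reaction energy of 6.6 kcal/mol, the difluoromethyl member one of 3.5 kcal/mol; the difluoromethyl member's reaction energy is the lower of the two, by 3.1 kcal/mol.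

The reaction energies in free energy are 4.5 kcal/mol (the methoxymethyl member) and 1.9 kcal/mol (the difluoromethyl member); the two differ by 2.6 kcal/mol, with the difluoromethyl member the lower.

Run the difluoromethyl member's reaction forwards and the methoxymethyl member's backwards, on paper: the energy of that exchange is the difluoromethyl member's reaction energy less the methoxymethyl member's.

The step from electronic energy to free energy changes the reaction energy of the methoxymethyl member by -2.1 kcal/mol and that of the difluoromethyl member by -1.6 kcal/mol; that takes the difference from -3.1 kcal/mol to -2.6 kcal/mol: a change of 0.5 kcal/mol.

For this class the count runs over 216 pairs, which draw on 160 reactions: a pair's difference changes by a median of 0.5 kcal/mol, against 0.9 kcal/mol for a reaction energy alone, both as sizes; in eight pairs out of ten the change is 1.0 kcal/mol or less; of 95 pairs with a lower member in electronic energy, that member is still the lower in free energy in 66, the other one in none, and the call is too close in 29; this pair is part of that count.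

For a pair of the class that was not counted, the difference in free energy can be put equal to the one in electronic energy, a rule that is off by 1.0 kcal/mol or less eight times out of ten; in 66 of the 95 ranked pairs the lower member stays the same; single reaction energies are shifted more, but less than twice as much: 0.9 kcal/mol against 0.5 kcal/mol in the median; the accuracy of the harmonic treatment is not what these counts test.

Held against that rule, this pair's difference changes by 0.5 kcal/mol, within the rule's 1.0 kcal/mol; the ranking is the same both times: the difluoromethyl member lies lower in electronic energy and in free energy.

How often such an estimate holds was counted on some computed cases of the class; for further cases it may hold less often.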